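Notes to self on `CO[C:8]([O:2][C@H:5](C(F)(F)F)[CH:6]=[CH2:4])=[CH2:7]>>CO[C:8](=[O:2])[CH2:7][CH2:4]/[CH:6]=[CH:5]\C(F)(F)F`. On seeing the structures, the forecaster thought of a pericyclic shift of an allyl vinyl ether whose vinyl end carries a methoxy group. The drawn structures give the bookkeeping. The reactant is `[CH2:4]=[CH:6][C@H:5]([O:2][C:8](=[CH2:7])OC)C(F)(F)F` and the product is `CO[C:8](=[O:2])[CH2:7][CH2:4]/[CH:6]=[CH:5]\C(F)(F)F`. C7-C4 forms. O2-C5 breaks. C8-O2 rises to a double bond, the ester carbonyl of the product. C5-C6 rises to a double bond, the new alkene next to the trifluoromethyl group. C7-C8 drops to a single bond. C6-C4 drops to a single bond. The reacting atoms close a ring of six atoms at the saddle point, in a chair.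

Now the reasoning behind the guesses. The forecaster reasoned that the methoxy group on C8 pushes electron density toward the forming carbonyl and toward C7. It expected this to bring the barrier below that of a bare allyl vinyl ether, and it expected a more dissociative transition state from the same cause. The forecaster argued that the trifluoromethyl group on C5 works the other way. Cleavage of O2-C5 should build partial positive character at C5, and an electron-withdrawing group there would resist that. The forecaster concluded that this would put some of the barrier back and would pull the geometry toward a tighter one. It expected a further penalty from the pseudoaxial site that the trifluoromethyl group would need in the chair to give the cis alkene. Weighing these, the forecaster expected a barrier somewhat under that of the unsubstituted parent. The forming carbon-carbon contact should be long and the breaking carbon-oxygen bond should be moderately stretched. The forecaster pictured a saddle point that would be central.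

Geometry comes before energies. The ends of the path give the reference marks: O2-C5 at 1.43 Å at the reactant end of the path, and C7-C4 at 1.54 Å at the product end of the path. The optimised saddle point has C7-C4 at 2.38 Å at the transition state. For this carbon-carbon distance, the forecast of 2.25 Å for C7-C4 was 0.13 Å too short, which counts as a hit. The other bond of the pair comes out with O2-C5 at 1.79 Å. The forecast of 2.00 Å for O2-C5 was 0.21 Å too long. The saddle point is a proper one, with a single imaginary frequency of 511i cm-1, and the path runs in one stage.

For the barrier I need the convention written down once: unless something else is named, an energy here is an electronic energy at ωB97M-V/def2-TZVP on geometries from B3LYP-D3(BJ)/def2-SVP in the gas phase, and a barrier is counted from the reactant at its lowest located minimum. It is worth keeping the spread over functionals in view: keeping the structures of the saddle point and of the minima on both sides as B3LYP-D3(BJ)/def2-SVP gave them, the barrier in electronic energy above the reactant at its lowest located minimum in the gas phase is 20.9 kcal/mol at B3LYP-D3(BJ)/def2-SVP, 18.7 kcal/mol at B3LYP-D3(BJ)/6-31G(d), 26.7 kcal/mol at M06-2X/6-311+G(d,p), 23.0 kcal/mol at PBE0-D3(BJ)/def2-SVP and 27.5 kcal/mol at ωB97M-V/def2-TZVP. As to the height, the blind forecast of 27.0 kcal/mol for the barrier in electronic energy above the reactant at its lowest located minimum at ωB97M-V/def2-TZVP//B3LYP-D3(BJ)/def2-SVP in the gas phase was 0.5 kcal/mol too low, which counts as a hit. The product side lies at a reaction energy in electronic energy between the separate, relaxed molecules of the two sides at ωB97M-V/def2-TZVP//B3LYP-D3(BJ)/def2-SVP in the gas phase that comes to -37.2 kcal/mol. The medium was checked as well: going from the gas phase to the SMD (solvation model based on density) continuum model of acetonitrile at B3LYP-D3(BJ)/def2-SVP, in electronic energy, moves the barrier, counted from the reactant at its lowest located minimum, by 0.2 kcal/mol, which counts as about the same.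

What remains is where on the path the saddle point sits. A note on definitions: the charges are IAO charges and the bond orders are of Wiberg's kind, in the IAO basis, at B3LYP-D3(BJ)/def2-SVP. The computed structure carries a C7-C4 bond order of 0.29 at the transition state and an O2-C5 bond order of 0.52. Put as progress, C7-C4 stands at 29% of its change in bond order, and O2-C5 stands at 43% of its change in bond order. Over the pair, on average the two forming and breaking bonds stand at 36% of their change in bond order. Regarding the position, the blind forecast that the transition state would be central does not hold: the saddle point is early.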